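Let us put the step on the board and read the bonds off it: `O=[C:3]1[CH:7]=[C:4](c2ccccn2)[CH2:2]1>>O=[C:3]=[CH:7][C:4](c1ccccn1)=[CH2:2]`. One bond has to break, C3-C2. On the making side the drawing has no new bond between atoms that stood apart. What we see instead is a rearrangement along the carbon chain: C3-C7 rises to a double bond, C4-C2 rises to a double bond, and C7-C4 drops to a single bond. The four-membered ring on the left is gone on the right, and C4 carries the pyridine ring on both sides of the arrow.

As drawn, from left to right, this step is an electrocyclic ring opening of a cyclobutenone to a vinylketene.

That leaves us with open questions. How high is the saddle point between these two structures? Where does the vinylketene lie against the cyclobutenone? And how far do those two numbers differ from level to level?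

The saddle point and the minima on both sides are optimised at B3LYP-D3(BJ)/def2-SVP, and every other level we write up here is a single point on those structures. The level is B3LYP-D3(BJ)/def2-SVP in the gas phase and the energies are given in electronic energy, unless something else is named; a barrier is counted from the reactant at its lowest located minimum. For the passage over the saddle point, the calculation gives a barrier of 26.0 kcal/mol at B3LYP-D3(BJ)/def2-SVP in the gas phase, in electronic energy, above the reactant at its lowest located minimum. Beside it we write a reaction energy of -0.1 kcal/mol at B3LYP-D3(BJ)/def2-SVP in the gas phase, in electronic energy, between the reactant and the product, each at its lowest located minimum.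

Now we leave the structures alone and change the level. The next two levels share one functional and differ in basis set. We begin with M06-2X/6-311+G(d,p), where the step has a barrier of 28.4 kcal/mol at M06-2X/6-311+G(d,p)//B3LYP-D3(BJ)/def2-SVP in the gas phase, in electronic energy, above the reactant at its lowest located minimum. The vinylketene comes with a reaction energy of 0.2 kcal/mol at M06-2X/6-311+G(d,p)//B3LYP-D3(BJ)/def2-SVP in the gas phase, in electronic energy, between the reactant and the product, each at its lowest located minimum. On the board, going from B3LYP-D3(BJ)/def2-SVP to M06-2X/6-311+G(d,p)//B3LYP-D3(BJ)/def2-SVP, in electronic energy in the gas phase, raises the barrier, counted from the reactant at its lowest located minimum, by 2.4 kcal/mol.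

We keep that functional and change the basis set. Now the step has a barrier of 28.2 kcal/mol at M06-2X/def2-TZVP//B3LYP-D3(BJ)/def2-SVP in the gas phase, in electronic energy, above the reactant at its lowest located minimum. For the ring opened to the chain, we note a reaction energy of -0.5 kcal/mol at M06-2X/def2-TZVP//B3LYP-D3(BJ)/def2-SVP in the gas phase, in electronic energy, between the reactant and the product, each at its lowest located minimum. In the shift column, going from B3LYP-D3(BJ)/def2-SVP to M06-2X/def2-TZVP//B3LYP-D3(BJ)/def2-SVP, in electronic energy in the gas phase, raises the barrier, counted from the reactant at its lowest located minimum, by 2.2 kcal/mol.

What about another functional? Our third column has a barrier of 28.8 kcal/mol at PBE0-D3(BJ)/def2-SVP//B3LYP-D3(BJ)/def2-SVP in the gas phase, in electronic energy, above the reactant at its lowest located minimum. The two ends of the step stand at a reaction energy of 4.6 kcal/mol at PBE0-D3(BJ)/def2-SVP//B3LYP-D3(BJ)/def2-SVP in the gas phase, in electronic energy, between the reactant and the product, each at its lowest located minimum. Against our opening entry, going from B3LYP-D3(BJ)/def2-SVP to PBE0-D3(BJ)/def2-SVP//B3LYP-D3(BJ)/def2-SVP, in electronic energy in the gas phase, raises the barrier, counted from the reactant at its lowest located minimum, by 2.8 kcal/mol.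

One level remains on our list. Its entry for the saddle point is a barrier of 29.6 kcal/mol at ωB97X-D/def2-TZVP//B3LYP-D3(BJ)/def2-SVP in the gas phase, in electronic energy, above the reactant at its lowest located minimum. Its entry for the two ends is a reaction energy of 2.7 kcal/mol at ωB97X-D/def2-TZVP//B3LYP-D3(BJ)/def2-SVP in the gas phase, in electronic energy, between the reactant and the product, each at its lowest located minimum. We close the shift column with this line: going from B3LYP-D3(BJ)/def2-SVP to ωB97X-D/def2-TZVP//B3LYP-D3(BJ)/def2-SVP, in electronic energy in the gas phase, raises the barrier, counted from the reactant at its lowest located minimum, by 3.6 kcal/mol.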